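The forecaster thought at once of a ring opening of the four-membered ring, with nothing coming in from outside. The starting material `C[C:1]1=[CH:8][C:6](=O)[C:4]1(O)O` is a four-membered carbon ring. C1 bears a methyl group and is double-bonded to C8. C8 is joined to the carbonyl carbon C6. C6 is joined to C4, and C4 carries two hydroxyl groups and closes the ring back to C1. In the product `C[C:1]([CH:8]=[C:6]=O)=[C:4](O)O` the ring is gone and an open chain is left, with a ketene at C6 and the two hydroxyl groups on a double bond at C4.

Read off the drawings, the changes are these. C4-C6 breaks. C4-C1 rises to a double bond. C1-C8 drops to a single bond. C6-C8 rises to a double bond. All four bonds lie in the ring itself, so the reacting atoms make up a ring of four atoms.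

The forecaster reasoned that the cost of the step would lie in stretching the ring bond while its two ends twist and the double bonds move over. It thought that the lone pairs of the two hydroxyl oxygens on C4 would support the carbon as its bond is lost, and that they should also weaken that bond. On these grounds the forecaster expected an easier opening than for a ring of this kind without the hydroxyl groups. The methyl group on C1 was thought to change next to nothing. For the shape of the saddle point, the forecaster pictured a bond stretched past a normal single bond but short of full separation. It expected the ends to be partly rotated, and it guessed a central transition state.

Now the calculation. On the course of the opening, the path has a single stage. At the start it gives C4-C6 at 1.58 Å at the reactant end of the path. At the saddle point it finds C4-C6 at 2.10 Å at the transition state, and the motion through that point carries a single imaginary frequency of 585i cm-1.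

How far have the bonds of the ring changed there? A word on conventions: charges are IAO charges and bond orders are Wiberg bond orders in the IAO basis, at B3LYP-D3(BJ)/def2-SVP. The calculation gives a C4-C6 bond order of 0.38 at the transition state, and C4-C6 stands at 59% of its change in bond order. Around the rest of the ring it gives a C4-C1 bond order of 1.24, a C1-C8 bond order of 1.35 and a C6-C8 bond order of 1.38.

What happens to the charge on the two carbons that part? For the carbon with the hydroxyl groups the calculation gives a charge of 0.35 e on C4 at the reactant end of the path and a charge of 0.29 e on C4 at the transition state. For the carbonyl carbon it gives a charge of 0.32 e on C6 at the reactant end of the path and a charge of 0.34 e on C6 at the transition state.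

That leaves the energies, and here energies are given in electronic energy at ωB97M-V/def2-TZVP//B3LYP-D3(BJ)/def2-SVP in the gas phase, unless something else is named, and a barrier is counted from the minimum at the reactant end of the path. For the climb the calculation gives a barrier of 34.2 kcal/mol in electronic energy above the minimum at the reactant end of the path at ωB97M-V/def2-TZVP//B3LYP-D3(BJ)/def2-SVP in the gas phase. For the change from ring to open chain it gives a reaction energy of 0.7 kcal/mol in electronic energy between the minima at the two ends of the path at ωB97M-V/def2-TZVP//B3LYP-D3(BJ)/def2-SVP in the gas phase.

The guesses can now be taken one at a time. On the length of the breaking bond: the blind forecast of 2.05 Å for C4-C6 at the transition state came out 0.05 Å too short, which counts as a hit. On the place of the saddle point along the path: the blind forecast that the transition state would be central holds: the saddle point is central. On the height of the climb: the blind forecast of 24.0 kcal/mol for the barrier in electronic energy above the minimum at the reactant end of the path at ωB97M-V/def2-TZVP//B3LYP-D3(BJ)/def2-SVP in the gas phase came out 10.2 kcal/mol too low.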